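The case opens with `C[C:4](=[O:7])[C:8](O)(O)[CH2:6][NH2:9]`, written without labels as `CC(=O)C(O)(O)CN`. As drawn, it is an open chain that holds no ring. A methyl group sits on the carbonyl carbon C4, whose double bond is to O7. C4 is bonded to C8, a carbon that bears two hydroxyl groups. C8 is bonded to the methylene carbon C6, and C6 bears the amino nitrogen N9. Between N9 and C4 stand C6 and C8.

Our convention, and no finding, settles which of several like atoms carries a label into the next step; apart from that an atom keeps its label through the whole chain. From the first structure to the last, by the labels: C4-N9 and O7-C6 are there at the end and were not at the start; C6-N9 was there at the start and is not at the end; C8-C4 breaks and forms again on the way.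

What does each of the two steps do to this skeleton? Which molecules stand on the side that the two steps share? How high does each saddle point lie? For each step the material consists of three pictures only: its reactant side, its saddle point and its product side.

In step 1 C4-N9 forms and C8-C4 and C6-N9 break. That gives two molecules, `O[C:8](O)=[CH2:6]` and `C[C:4](=[O:7])[NH2:9]`, in plain form `C=C(O)O` and `CC(N)=O`. In the former, C8 keeps its two hydroxyl groups and is bonded to the methylene carbon C6 alone among the carbons. Between the two drawings C8-C6 rises to a double bond. In the latter, C4 keeps its methyl group and its double bond to O7 and now bears N9, and an amide group stands where the ketone was. The amino group, drawn on C6 in the reactant, is drawn on C4 in the product. At the saddle point the reacting atoms C4, C8, C6 and N9 form a ring of four atoms. How high does that ring lie?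

All energies here are electronic energies, without zero-point or thermal corrections, at B3LYP-D3/TZVP in the gas phase; a barrier counts from the side before its step, each molecule optimised on its own. A trained classifier tied each saddle point to its reaction in the RGD1 data set, which reports no path followed from any of them at a DFT level; the energies, at B3LYP-D3/TZVP, are the set's own; bond orders and charges are ours, at B3LYP-D3(BJ)/def2-SVP on its geometries.

For this step the calculation finds a barrier of 61.9 kcal/mol for step 1. The two molecules come with a reaction energy of 9.8 kcal/mol for step 1. How far has each bond changed in the one picture at the top? The bond orders are of Wiberg's kind, in the IAO basis and the charges are IAO charges, at B3LYP-D3(BJ)/def2-SVP on the data set's geometries. The four-atom ring shows 1.54 Å for C4-N9 and 1.89 Å for C8-C4 and 2.06 Å for C6-N9 at the saddle point of step 1. The forming bond has a C4-N9 bond order of 0.84. The two breaking bonds have a C8-C4 bond order of 0.48 and a C6-N9 bond order of 0.39. The fourth side of the ring has a C8-C6 bond order of 1.23.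

The second step takes these two molecules as its reactants. In step 2 C4-C8 and O7-C6 form. The product is `C[C@:4]1([NH2:9])[O:7][CH2:6][C:8]1(O)O`, in plain form `C[C@]1(N)OCC1(O)O`. Between the drawings C8-C6 drops to a single bond, and C4-O7 drops to a single bond. The two molecules have become one, and a ring has closed. The ring of the product has four members: C4, O7, C6 and C8, one of them an oxygen. Beside its two ring bonds, C4 bears the methyl group and the amino nitrogen N9, and it is drawn as a stereocentre. C8 bears its two hydroxyl groups, and C6 is a methylene group between C8 and O7.

At the saddle point of this step the reacting atoms form a ring of four atoms. How do its two new contacts compare? The optimised structure has 2.02 Å for C4-C8 and 2.00 Å for O7-C6 at the saddle point of step 2. The two forming bonds show a C4-C8 bond order of 0.37 and an O7-C6 bond order of 0.36. The two other sides of the ring show a C8-C6 bond order of 1.24 and a C4-O7 bond order of 1.17. In energy, this step comes out with a barrier of 63.1 kcal/mol for step 2. The other direction has a reverse barrier of 55.0 kcal/mol for step 2. The ring product comes with a reaction energy of 8.2 kcal/mol for step 2.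

What does the energy profile look like when the two steps are laid end to end? This chain is our joining of separate entries of the data set: one entry's product side is the next entry's reactant side, and its energies in the two entries agree within 0.05 kcal/mol. Whether a molecule would take this road is not something that the numbers say. On that footing the heights can be placed on one scale. The joined chain has the saddle point of step 1 lying 61.9 kcal/mol above the starting molecule. Behind it comes the products of step 1 lying 9.8 kcal/mol above the starting molecule. On the two measures of height: the largest barrier is step 2's, 63.1 kcal/mol; the largest rise, 72.9 kcal/mol, runs from the starting molecule to step 2's saddle point; both end at that saddle point: judged by electronic energy, no step of this chain is called the slowest. For the middle side, in both directions: the way on from the products of step 1, 63.1 kcal/mol to get over step 2's saddle point, is higher than the way back, 52.1 kcal/mol to get over step 1's. As to the top of this road, no point of this chain lies higher than the saddle point of step 2, 72.9 kcal/mol above the starting molecule. How that height is made up: step 2's barrier, 63.1 kcal/mol, is counted from the products of step 1, which lie 9.8 kcal/mol above the starting molecule: so the saddle point of step 2 lies 72.9 kcal/mol above the starting molecule. As to the ring product, this chain ends 18.0 kcal/mol above the starting molecule. Over the whole sequence of computed steps, the largest rise of this chain, 72.9 kcal/mol, runs from the starting molecule to the saddle point of step 2.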